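`N[C:3](=O)[C:2](=O)/[C:6](N)=[CH:1]/N`

The bonds that change lie in a ring of four carbon atoms: C3, C2, C6 and C1. The reactant is `N[C:3](=O)[C:2](=O)/[C:6](N)=[CH:1]/N` and the product is `N[C:3](=O)[CH:1](N)[C:6](N)=[C:2]=O`.

What is bonded to what in the reactant? C3 is the amide carbon, with its own oxygen and amino group. It is attached to the ketone carbon C2. C2 is attached to C6, which bears an amino group and is double-bonded to C1. C1 bears a hydrogen and another amino group.

Which bonds have to form and which have to break? The amide group sits on C2 in the reactant and on C1 in the product. So C3-C1 forms, and C2-C3 breaks. In the drawn product C2-C6 rises to a double bond, which leaves C2 as the middle carbon of a ketene unit. C6-C1 drops to a single bond, and C1 then has four single bonds.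

How is the amide carbon held at the saddle point, between the carbon it leaves and the carbon it joins?

Bond orders (Wiberg, IAO basis) and IAO charges are ours, at B3LYP-D3(BJ)/def2-SVP on the geometries of the RGD1 data set. The saddle point and the energies are that set's own: electronic energies at B3LYP-D3/TZVP in the gas phase, each side as the set optimised it. The set assigned the saddle point to this reaction with a trained classifier, and it reports no path followed from it at a DFT level.

On the two distances to the amide carbon, C3-C1 at the transition state, 2.12 Å, is longer than C2-C3, 2.06 Å.

How much bonding remains across these two gaps? The computed structure has C3-C1 with a bond order of 0.34 at the transition state and C2-C3 with a bond order of 0.35.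

What share of its change has each made? For the new bond, C3-C1 has made 37% of its change in bond order. For the bond that is given up, C2-C3 has made 62% of its change in bond order.

What of the two bonds in the ring that only change their order? The analysis shows C2-C6 with a bond order of 1.45 and C6-C1 with a bond order of 1.09.

Which side does the saddle point look like? By the average, the two forming and breaking bonds have made 50% of their change in bond order on average, and the transition state is central.

How high is the climb? The calculation finds a barrier above the reactant that comes to 70.7 kcal/mol.

How do the two sides compare in energy? Between reactant and ketene product stands a reaction energy that comes to 23.6 kcal/mol.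

What does the way back cost? The return of the amide group to C2 meets a reverse barrier of 47.2 kcal/mol above the product.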